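`CC(N)[C:8](=[O:5])[CH:4](O)[OH:7]`

The bonds to be made and broken all join C4, C8, O5 and O7, the labelled atoms of the reaction `CC(N)[C:8](=[O:5])[CH:4](O)[OH:7]>>CC(N)[C:8]1([OH:7])[O:5][CH:4]1O`. A class here gathers steps in which the same bonds change; in this step two carbon-oxygen bonds form, a carbon-oxygen bond breaks and a carbon-oxygen double bond becomes a single bond; its fellow members are steps that start from one molecule, from two public data sets, recomputed here. In the steps of one class the same bonds change and the same ones share an atom; the members have at most 10 non-hydrogen atoms. The reactant is an open-chain molecule with eight non-hydrogen atoms and no formal charge. Its ketone carbon C8, double-bonded to O5, is joined to C4 and to a carbon that bears an amino group, a methyl group and one hydrogen. C4 bears one hydrogen and two hydroxyl groups, which makes it the carbon of a geminal diol; the oxygen of one of these groups is O7, and the other hydroxyl group carries no label. On the way to the product, C4-O7 breaks and C8-O7 forms, which takes O7 with its hydrogen from C4 to C8. C8-O5 drops to a single bond and C4-O5 forms. At the saddle point the reacting atoms make a ring of four atoms, C4, O7, C8 and O5. The product, an isomer of the reactant, is new in its three-membered ring of C4, O5 and C8: C8 now bears the hydroxyl group of O7 and the ring oxygen, and C4 bears one hydroxyl group and one hydrogen. Electronic energies in the gas phase, barriers from the minimum at the reactant end of the path; both levels on geometries from B3LYP-D3(BJ)/def2-SVP. -3.6 kcal/mol: by so much this step's barrier moves from M06-2X/def2-TZVP, 67.1 kcal/mol, to ωB97M-V/def2-TZVP, 63.5 kcal/mol. Among the 72 steps of its class computed alike the median move is -3.0 kcal/mol; between -3.9 kcal/mol and -2.4 kcal/mol lie eight of ten: this step lies inside that span. What carries over to a next step computed alike is the barrier at M06-2X/def2-TZVP plus the class's median, with an allowance of 0.9 kcal/mol, as an estimate of the barrier at ωB97M-V/def2-TZVP: it held in eight of ten or more of these steps. This step's own barriers, 67.1 kcal/mol at M06-2X/def2-TZVP and 63.5 kcal/mol at ωB97M-V/def2-TZVP, differ by 3.6 kcal/mol; with the median added the sum reads 64.1 kcal/mol and misses by 0.6 kcal/mol: within the allowance. This step is itself among the 72 steps counted.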